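Start with the bonds that have to be made and broken in `FC(F)(F)OC[C@@:5]1([Cl:3])[N:9]=[N:7]1>>FC(F)(F)OC[C:5][Cl:3].[N:9]#[N:7]`: the ones to read are C5-N9, C5-N7 and N9-N7. As drawn, from left to right, this step is a loss of dinitrogen from a diazirine to a carbene.

What do you have on the left? A three-membered ring of C5, N9 and N7. N9 and N7 are joined by a double bond, and each has C5 as its one other neighbour; neither nitrogen bears a hydrogen. What sits on C5 beyond the ring? Two groups: the chlorine Cl3 and a methylene carbon. That methylene carbon is joined through an ether oxygen to a carbon with three fluorines, so the chain is a trifluoromethoxymethyl group. Count the neighbours of C5 and you get four: N9, N7, Cl3 and the methylene carbon. It carries no hydrogen.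

Now, which bonds change? C5-N9 breaks and C5-N7 breaks, so two bonds break, both at C5, and the ring opens. How many new bonds form between atoms that were apart? None: every pair of atoms joined on the right is already joined on the left. N9-N7 rises to a triple bond, and the two nitrogens leave as a molecule of their own. What about the chain? The methylene carbon, the ether oxygen and the three fluorines are drawn alike on both sides, and none of their bonds is among those that change. What stands on the right, then? Two molecules: dinitrogen and the carbene, in which C5 now bears two neighbours, Cl3 and the methylene carbon.

Counted from the reactant at its lowest located minimum; in this class one molecule passes through the saddle point; all at B3LYP-D3(BJ)/def2-SVP, geometries and harmonic frequencies too, as an ideal gas at 298.15 K and 1 atm. Added here are the changes in zero-point energy and thermal enthalpy and the entropy term, which is minus the temperature times the change in entropy. A correction of -1.7 kcal/mol leads from 31.8 kcal/mol in electronic energy to 30.1 kcal/mol in free energy. Four in five of 53 counted reactions of the class show a correction from -2.8 kcal/mol to -1.3 kcal/mol, median -2.1 kcal/mol; here it lies inside that range. Among these reactions a correction of -2.1 kcal/mol brought the electronic barrier to the one in free energy, within a margin of 0.8 kcal/mol, in at least four cases in five. For this reaction the median correction gives 29.7 kcal/mol, the computed barrier 30.1 kcal/mol: a gap of 0.4 kcal/mol, inside the margin.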